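Start with what sits on the reacting atoms, before you think about any motion at all. Take the first partner, `O=[CH:9]O`. Its carbon C9 carries a doubly bonded oxygen, a hydroxyl group and the hydrogen H9. Now take the second partner, `N[NH:6]N`, a chain of three nitrogens. N6 is the central one, with an amino group on either side and the hydrogen H6 on it. With labels on the reacting atoms, the reaction is `O=[CH:9]O.N[NH:6]N>>[H][H].N[N:6](N)[C:9](=O)O`.

What has to change? You can read that off the two sides. C9-H9 breaks, N6-H6 breaks, N6-C9 forms and H6-H9 forms. The two hydrogens leave as `[H][H]`, and the carbon keeps its doubly bonded oxygen and its hydroxyl group and takes on N6 in place of H9, which gives `N[N:6](N)[C:9](=O)O`. The transition state has a ring of four atoms, and you can name them: C9, H9, H6 and N6.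

So what would you expect from these structures alone? The forecaster reasoned that the lone pair on N6 would reach for the electrophilic carbon C9 as the natural first motion. The forecaster thought the flanking amino groups would blunt that nitrogen only somewhat. As N6 leaned in, H6 should become more protic. The forecaster pictured a hydride-like H9 meeting a proton-like H6. The forecaster expected N6-C9 to change before N6-H6, with the hydrogen transfers completing near the product side. That order would make the transition state late, with the carbon-nitrogen link largely formed and H6-H9 still forming. The forecaster inferred a path in two stages, with the heavy atoms moving in and the hydrogens moving next. It thought the opposed polarity of the two hydrogens would lower the barrier relative to a nonpolar case.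

Now let us walk the path, and you need two conventions for that. For the energies, what follows is electronic energy at B3LYP-D3(BJ)/def2-SVP in the gas phase wherever nothing else is named, with each barrier counted from the complex of the two partners. For the bonds, bond orders are Wiberg bond orders in the IAO basis.

Where do the four reacting atoms stand once you are on the stretch that matters? Look at all four bonds at this point: 26% into the stretch of the path in which the bonds change, the electronic energy at B3LYP-D3(BJ)/def2-SVP in the gas phase stands at 22.8 kcal/mol above the complex of the two partners; H6-H9 is 2.30 Å long (bond order 0.00), N6-C9 is 1.92 Å long (0.39), C9-H9 is 1.12 Å long (0.88), N6-H6 is 1.02 Å long (0.90).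

Next, go to the top of the path and ask where it lies. The transition state comes at 72% of the stretch of the path in which the bonds change. Look at the four bonds at that spot: 72% into the stretch of the path in which the bonds change, the electronic energy at B3LYP-D3(BJ)/def2-SVP in the gas phase stands at 75.1 kcal/mol above the complex of the two partners; H6-H9 is 1.11 Å long (bond order 0.33), N6-C9 is 1.58 Å long (0.77), C9-H9 is 1.65 Å long (0.32), N6-H6 is 1.25 Å long (0.47).

How high is that spot? The climb comes out as a barrier of 75.1 kcal/mol in electronic energy above the complex of the two partners at B3LYP-D3(BJ)/def2-SVP in the gas phase, and beside it stands a barrier of 77.2 kcal/mol in electronic energy above the complex of the two partners at ωB97M-V/def2-TZVP//B3LYP-D3(BJ)/def2-SVP in the gas phase. On the height, the blind forecast of 45.0 kcal/mol for the barrier in electronic energy above the complex of the two partners at B3LYP-D3(BJ)/def2-SVP in the gas phase was 30.1 kcal/mol too low.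

How do the bonds compare at the saddle point? At the transition state, N6-C9 and C9-H9 are about equally far along, and at the transition state, N6-C9 is further along than H6-H9. C9-H9 is further along than H6-H9 at the transition state. The blind forecast that the transition state would be late does not hold: judged by how far the bond changes have come, the transition state is central.

Do the bonds change together or one after the other? Take each bond in turn and ask where it reaches its midpoint. N6-C9 is half changed at 49% of the stretch of the path in which the bonds change, and C9-H9 is half changed at 69% of that stretch. N6-H6 is half changed at 72% of that stretch, and H6-H9 is half changed at 75% of that stretch. The blind forecast that N6-C9 would change before N6-H6 along the path has the numbers leaning its way: they put N6-C9 ahead, though not by enough on every measure for a firm call. As for the form of the path, the forecast that the path would run in two stages does not hold: the path has a single stage.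

Now move past the saddle point and look at the same four bonds once more: 99% into the stretch of the path in which the bonds change, the electronic energy at B3LYP-D3(BJ)/def2-SVP in the gas phase stands at 26.9 kcal/mol above the complex of the two partners; H6-H9 is 0.76 Å long (bond order 0.94), N6-C9 is 1.46 Å long (1.00), C9-H9 is 2.37 Å long (0.00), N6-H6 is 1.97 Å long (0.03).

At 99% of that stretch the path is not yet at its end: the energy there lies 17.3 kcal/mol above the minimum at the product end of the path. The calculation gives a reaction energy in electronic energy between the minima at the two ends of the path at B3LYP-D3(BJ)/def2-SVP in the gas phase that comes to 9.6 kcal/mol.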